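`N#Cc1ccc([C@@:5]2(c3ccccc3)[CH2:3][C:7](=O)[O:4]2)cc1`

Two bonds have to break: C3-C7 and C5-O4. Then C3-C5 rises to a double bond and O4-C7 gains double-bond character. Starting from `N#Cc1ccc([C@@:5]2(c3ccccc3)[CH2:3][C:7](=O)[O:4]2)cc1`, a four-membered ring with one oxygen in it, that leaves `C=C(c1ccccc1)c1ccc(C#N)cc1` and `O=C=O`.

Note for later: this pair differs in one group. The ring carbon that holds a phenyl group also holds a 4-cyanophenyl group in one member and a 4-bromophenyl group in the other, `O=[C:7]1[CH2:3][C@@:5](c2ccccc2)(c2ccc(Br)cc2)[O:4]1`. That carbon is C5. The varied group stands directly on an atom that loses a bond, and the cyano group or the bromine sits on the aryl ring opposite the point of attachment.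

Questions to keep open. What does the swap do to the barrier? What happens at the transition state, at C5-O4, the bond on the carbon that holds the group, and then at C3-C7?

Energies now: barriers are counted from the reactant at its lowest located minimum; unless something else is named they are given in electronic energy, in the gas phase, at ωB97M-V/def2-TZVP//B3LYP-D3(BJ)/def2-SVP. In the calculation, with the swap on C5, from the 4-bromophenyl member to the 4-cyanophenyl member the barrier in electronic energy above the reactant at its lowest located minimum at ωB97M-V/def2-TZVP//B3LYP-D3(BJ)/def2-SVP in the gas phase goes up by 1.3 kcal/mol, from 34.8 kcal/mol to 36.1 kcal/mol.

On to the transition states, one bond at a time. For talk of bond progress, the bond orders are of Wiberg's kind, in the IAO basis, at B3LYP-D3(BJ)/def2-SVP. Which of the two breaking bonds has moved further in each member? C5-O4 is further along than C3-C7 at the transition state of the 4-cyanophenyl member. For the other member, at the transition state of the 4-bromophenyl member, C3-C7 is less advanced than C5-O4.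

How long are C5-O4 and C3-C7 at that point, and what share of its bond-order change has each made, member against member? The two members are about the same in the C3-C7 distance, the C5-O4 distance, the share of its change in bond order that C3-C7 has made and the share of its change in bond order that C5-O4 has made, all at the transition state. Where on the path does the saddle point stand? The transition state is central in both members.

Then the end of the step, with the alkene and the released molecule apart: the reaction energy in electronic energy between the separate, relaxed molecules of the two sides at ωB97M-V/def2-TZVP//B3LYP-D3(BJ)/def2-SVP in the gas phase for the 4-bromophenyl member, -10.7 kcal/mol, and that for the 4-cyanophenyl member, -11.1 kcal/mol, are about the same.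

Back at the barriers, the barrier in electronic energy above the reactant at its lowest located minimum at B3LYP-D3(BJ)/def2-SVP in the gas phase for the 4-cyanophenyl member, 28.5 kcal/mol, is higher than that for the 4-bromophenyl member, 27.2 kcal/mol.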